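Which bonds does this step make and unmake, and what sits at the reacting atoms? The groups on and next to the reacting atoms can be read off the drawing: `CC(=O)[N-:8][N+:5](C)=[CH2:9].C/[CH:6]=[CH:1]/C=O>>CC(=O)[N:8]1[N:5](C)[CH2:9][C@H:6](C)[C@H:1]1C=O`. As drawn, from left to right, this step is a 1,3-dipolar cycloaddition of an azomethine imine to an alkene.

The azomethine imine is an open chain of three atoms: N8, N5 and C9. C9 is a methylene end, double-bonded to N5. N5 carries a methyl group and the formal positive charge. N8 carries an acetyl group and the formal negative charge. The alkene has a trans double bond between C6 and C1: C6 carries a methyl group and one hydrogen, and C1 carries a formyl group and one hydrogen. The product is one molecule built on a five-membered ring of N8, N5, C9, C6 and C1, and it carries no formal charges. Two bonds form: C9-C6 joins the methylene end to the methyl-bearing carbon, and N8-C1 joins the acetyl-bearing nitrogen to the formyl-bearing carbon. C9-N5 drops to a single bond, and C6-C1 drops to a single bond. C6 and C1 are stereocentres in the product as drawn.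

By reaction energy is meant the difference between the separate, relaxed molecules of the two sides; only the level of the energy changes: the geometries are those of B3LYP-D3(BJ)/def2-SVP; electronic energies in the gas phase are used throughout. The reaction energy of this step is -34.5 kcal/mol at B3LYP/def2-SVP, -43.8 kcal/mol at B3LYP-D3(BJ)/def2-SVP: a shift of -9.3 kcal/mol. Among the 238 steps counted for this class, shifts run from -10.7 kcal/mol to -7.3 kcal/mol in eight cases of ten, with a median of -8.8 kcal/mol; among those counted, this step lies inside that span. For a further step of this class, the class's rule gives its reaction energy at B3LYP-D3(BJ)/def2-SVP as the one at B3LYP/def2-SVP less 8.8 kcal/mol, give or take 1.9 kcal/mol (how far the span above reaches from its median); it is the shift's spread that the margin measures: how near either level comes to the true value is another matter. Worked on this step, -34.5 kcal/mol less 8.8 kcal/mol makes -43.3 kcal/mol; the value computed at B3LYP-D3(BJ)/def2-SVP is -43.8 kcal/mol; the difference, 0.5 kcal/mol, is inside the margin.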